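The step as drawn, `C[N+:4](=[CH2:3])[C-:7](C#N)[C:2](C(F)(F)F)=[O:9]>>C[N:4]1[CH2:3][O:9][C:2](C(F)(F)F)=[C:7]1C#N`, has a methyl group on N4, a cyano group on C7 and a trifluoromethyl group on C2. As drawn, from left to right, this step is a ring closure of an acyl azomethine ylide to a 4-oxazoline. The reactant `[CH2:3]=[N+:4](C)[C-:7](C#N)[C:2](=[O:9])C(F)(F)F` has no net charge but bears two formal charges on adjacent atoms: a positive one on N4 and a negative one on C7. N4 is double-bonded to the methylene carbon C3 and single-bonded to C7. C7 is single-bonded to the carbonyl carbon C2, and C2 is double-bonded to O9. The chain C3, N4, C7, C2, O9 is open, with C3 and O9 at its ends. The product `C[N:4]1[CH2:3][O:9][C:2](C(F)(F)F)=[C:7]1C#N` is a five-membered ring that bears no formal charge. The new bond is C3-O9, which joins the methylene carbon to the carbonyl oxygen and closes the ring. N4-C3 drops to a single bond, and C2-O9 drops to a single bond. C7-C2 rises to a double bond. The formal charges on N4 and C7 are gone on the product side, and N4 carries three single bonds. All energies are electronic energies in the gas phase; reaction energies are differences between the reactant and the product, each at its lowest located minimum; the two levels differ in how the energy is computed, not in the structures: the geometries are those of B3LYP-D3(BJ)/def2-SVP. From B3LYP/def2-SVP to B3LYP-D3(BJ)/def2-SVP this step's reaction energy goes from -2.4 kcal/mol to -1.4 kcal/mol; that is a shift of +1.0 kcal/mol. Over 55 counted steps of this class, the median shift is +1.0 kcal/mol, with eight of ten between +0.4 kcal/mol and +1.7 kcal/mol; this step is among those counted and lies inside that span. Given a further step of the class, its reaction energy at B3LYP/def2-SVP plus 1.0 kcal/mol stands for the one at B3LYP-D3(BJ)/def2-SVP, usually to within 0.7 kcal/mol (how far that span reaches from its median); it is the shift's spread that the margin measures: how near either level comes to the true value is another matter; in this class the margin exceeds half of the median shift (0.7 kcal/mol against 1.0 kcal/mol): eight of ten counted steps shift the same way, by anything from +0.4 kcal/mol to +1.7 kcal/mol, so the rule gives the direction rather than the size. On this step -2.4 kcal/mol plus 1.0 kcal/mol gives -1.4 kcal/mol, which is the value computed at B3LYP-D3(BJ)/def2-SVP to the tenth; if the 1.0 kcal/mol is left out, the gap comes to 1.0 kcal/mol.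

How often such an estimate holds was counted on some computed cases of the class; for further cases it may hold less often.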